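`CO[Si:7]OC.C[SiH:4](C)C1CC1`

Si7-Si4 forms, Si7-H4 forms and Si4-H4 breaks: those are the three bonds to watch in `CO[Si:7]OC.C[SiH:4](C)C1CC1>>CO[SiH:7](OC)[Si:4](C)(C)C1CC1`. The step drawn here, read from left to right, is an insertion of a silylene into the Si-H bond of a hydrosilane.

I read this the way I read any scheme before planning a run, starting with what goes in. The silylene `CO[Si:7]OC` has Si7 bonded to two methoxy oxygens and to nothing else, so Si7 carries no hydrogen at all. The hydrosilane `C[SiH:4](C)C1CC1` has Si4 bonded to two methyl groups, to one carbon of a three-membered ring, and to H4.

Now for what comes out. In `CO[SiH:7](OC)[Si:4](C)(C)C1CC1`, Si7 holds both methoxy groups, the former H4 and Si4, four neighbours in all, and Si4 holds its two methyl groups, its ring carbon and Si7. So H4 changes hands from Si4 to Si7, and the two silicon atoms end up joined directly to each other. The methoxy groups, the methyl groups and the ring keep all their bonds, which leaves three bonds to keep track of. What I want from the calculation is the route those three bonds take and what that route costs.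

Now to the path: here the level is B3LYP-D3(BJ)/def2-SVP in the gas phase, energies are told in electronic energy and a barrier is measured from the complex of the two partners, save where something else is named. A word on the bonds too: by bond order is meant the Wiberg bond order in the IAO basis. Along the path the bonds change in one stage.

For where the atoms stand, look at the distance from Si7 to Si4, the distance from Si7 to H4, and Si4-H4 itself: once 49% of the stretch of the path in which the bonds change lies behind, the electronic energy at B3LYP-D3(BJ)/def2-SVP in the gas phase has come to 16.1 kcal/mol above the complex of the two partners; Si7-Si4 measures 2.85 Å (bond order 0.16), Si7-H4 measures 1.87 Å (0.24), Si4-H4 measures 1.51 Å (0.68).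

Where does the transition state lie for the transfer of H4 from Si4 to Si7? The transition state lies at 76% of the stretch of the path in which the bonds change.

How far have the changes at Si7 and Si4 come at that point, taken over all three bonds? Judged by how far the bond changes have come at the transition state, 61% on average (under 40% early, over 60% late), the transition state is late; the per cent of the stretch says where it lies on the way, which is another measure.

How high does the transition state holding Si7, Si4 and H4 stand? The climb to it comes out as a barrier of 28.9 kcal/mol above the complex of the two partners, in electronic energy at B3LYP-D3(BJ)/def2-SVP in the gas phase. Beside it stands a barrier of 26.7 kcal/mol above the complex of the two partners, in electronic energy at ωB97M-V/def2-TZVP//B3LYP-D3(BJ)/def2-SVP in the gas phase.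

Look again at Si7-Si4, Si7-H4 and Si4-H4: once 98% of the stretch of the path in which the bonds change lies behind, the electronic energy at B3LYP-D3(BJ)/def2-SVP in the gas phase has come to 14.1 kcal/mol above the complex of the two partners; Si7-Si4 measures 2.33 Å (bond order 0.88), Si7-H4 measures 1.55 Å (0.79), Si4-H4 measures 2.33 Å (0.05).

The point at 98% of that stretch is not the path's end: its energy stands 35.8 kcal/mol above the minimum at the product end of the path. The calculation finds a reaction energy of -21.7 kcal/mol between the minima at the two ends of the path, in electronic energy at B3LYP-D3(BJ)/def2-SVP in the gas phase.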